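What the forecaster could see was the pair of drawn structures, `C/[CH:2]=[CH:8]/[CH2:9][O:1][c:5]1cc[c:11](C)[cH:4][cH:10]1` and `C[C@@H:2]([CH:8]=[CH2:9])[C@H:10]1[C:5](=[O:1])C=C[C:11](C)=[CH:4]1`, the bonds that change, and the shape of the transition state, a boat in which six of the eight labelled atoms form a ring. What it could not see was any energy, length or bond order of the calculation. The drawings themselves fix the outline. O1 links the ring carbon C5 to the methylene carbon C9. In the product the O1-C9 bond is lost. The C10-C2 bond is new and joins the ring carbon next to C5 to the methyl-bearing carbon of the side chain. C5-O1 and C8-C9 rise to double bonds, C2-C8 drops to a single bond, and the six-membered carbon ring of the product is drawn as a dienone.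

The forecaster reasoned that giving up the cyclic conjugation of the ring would make the barrier costly. It expected the boat shape to add a further penalty, and it thought that the methyl group on C2 would contribute to that penalty. The methyl group on C11 was expected to matter hardly at all. On geometry, the forecaster reasoned that the carbon-oxygen bond would be stretched beyond a normal single bond but not yet gone, while the new carbon-carbon bond should still be long. It argued that the aryl oxygen fragment would be a stabilised leaving group, so that cleavage should run ahead of bond formation. The forecaster thought that a boat should lengthen the forming bond somewhat. Weighing the two bonds against each other, the forecaster concluded that the transition state would be central.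

The discussion now turns to the optimised saddle point, which is characterised by a single imaginary frequency of 280i cm-1. For the forming bond the structure has a C10-C2 distance of 2.31 Å at the transition state, to be set beside a C10-C2 distance of 1.57 Å at the product end of the path. The blind forecast of 2.25 Å for C10-C2 at the transition state came out 0.06 Å too short, which counts as a hit. For the breaking bond the starting value is an O1-C9 distance of 1.42 Å at the reactant end of the path, and the saddle point shows an O1-C9 distance of 2.32 Å at the transition state. On this second distance, the forecast of 1.95 Å for O1-C9 came out 0.37 Å too short.

Distances alone do not say how much of each bond remains, and a convention is needed for that question: charges are IAO charges and bond orders are Wiberg bond orders in the IAO basis, at B3LYP-D3(BJ)/def2-SVP. By this measure the calculation finds C10-C2 with a bond order of 0.33 at the transition state and O1-C9 with a bond order of 0.18. Expressed as progress, C10-C2 has made 35% of its change in bond order, whereas O1-C9 has made 81% of its change in bond order. The carbonyl in the making appears as C5-O1 with a bond order of 1.52. The charges can be read at the same two points of the path: oxygen carries a charge of -0.33 e on O1 at the reactant end of the path and a charge of -0.47 e on O1 at the transition state. On average the two forming and breaking bonds stand at 58% of their change in bond order. As to where on the path the saddle point lies, the blind forecast that the transition state would be central holds: this is a central transition state.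

There remains the energy, and its convention comes with it: unless something else is named, an energy here is a free energy (harmonic, 1 M) at ωB97M-V/def2-TZVP on geometries from B3LYP-D3(BJ)/def2-SVP in the gas phase, and a barrier is counted from the minimum at the reactant end of the path. The two end points are separated by a reaction energy in free energy (harmonic, 1 M) between the minima at the two ends of the path at ωB97M-V/def2-TZVP//B3LYP-D3(BJ)/def2-SVP in the gas phase that comes to 10.4 kcal/mol. The climb to the boat saddle point comes out as a barrier of 42.0 kcal/mol in free energy (harmonic, 1 M) above the minimum at the reactant end of the path at ωB97M-V/def2-TZVP//B3LYP-D3(BJ)/def2-SVP in the gas phase. Regarding that height, the blind forecast of 36.0 kcal/mol for the barrier in free energy (harmonic, 1 M) above the minimum at the reactant end of the path at ωB97M-V/def2-TZVP//B3LYP-D3(BJ)/def2-SVP in the gas phase came out 6.0 kcal/mol too low.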